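How far apart do the two ends of this chain still stand at the top of the climb? Let us put the step on the board: `CO[C:1](=[CH2:6])[N-:4][N+:8]#[C:9]C1OCCO1>>CO[C:1]1=[N:4][N:8]=[C:9](C2OCCO2)[CH2:6]1`. The step drawn here, read from left to right, is a 1,5-electrocyclisation of an N-vinyl nitrile imine.

Reading along the drawing, the chain runs C6, C1, N4, N8, C9. C6 is a methylene end, C1 carries the methoxy group, and C9 carries the ring with two oxygen atoms. The product `CO[C:1]1=[N:4][N:8]=[C:9](C2OCCO2)[CH2:6]1` holds a five-membered ring. One bond is drawn as new: C9-C6 forms. C1-C6 drops to a single bond, and N4-C1 rises to a double bond. C9-N8 is drawn triple on the left and double on the right, and the formal charges on N4 and N8 are gone on the right.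

That leaves us with open questions. How long is the gap between C9 and C6 at the transition state? How far have the bonds along the chain travelled by then? What happens to the charge on the two ends? And what does the crossing cost?

The optimised saddle point shows C9-C6 measuring 2.50 Å at the transition state, and we write beside it C9-C6 measuring 1.50 Å at the product end of the path. For the bonds we need our scale: bond orders are Wiberg bond orders in the IAO basis and charges are IAO charges, at B3LYP-D3(BJ)/def2-SVP. C9-C6 has made 23% of its change in bond order at the transition state, and we find a C9-C6 bond order of 0.29. Along the chain, the same structure has an N4-C1 bond order of 1.23 and a C1-C6 bond order of 1.50. Beside these stand a C9-N8 bond order of 2.05 and an N4-N8 bond order of 1.36. Putting the path as a whole on the board, the saddle point is early, and along the path the bonds change in one stage.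

Now the two ends. For C9 we have -0.07 e on C9 at the reactant end of the path and 0.00 e on C9 at the transition state. For C6 we have -0.44 e on C6 at the reactant end of the path and -0.42 e on C6 at the transition state.

That brings us to the energy, and here the level is PBE0-D3(BJ)/def2-SVP//B3LYP-D3(BJ)/def2-SVP in the gas phase, the energies are given in electronic energy with zero-point energy and a barrier is counted from the reactant at its lowest located minimum, unless something else is named. The climb to the saddle point comes out as a 14.8 kcal/mol barrier at PBE0-D3(BJ)/def2-SVP//B3LYP-D3(BJ)/def2-SVP in the gas phase, in electronic energy with zero-point energy, above the reactant at its lowest located minimum. The step ends with a reaction energy of -49.5 kcal/mol at PBE0-D3(BJ)/def2-SVP//B3LYP-D3(BJ)/def2-SVP in the gas phase, in electronic energy with zero-point energy, between the reactant and the product, each at its lowest located minimum.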